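The first structure is `CC(C)(C=O)CN`, written with its labels `C[C:5](C)([CH:2]=[O:9])[CH2:8][NH2:6]`. As drawn, C5 is a carbon with four carbon neighbours: two methyl groups, the aldehyde carbon C2 and the methylene carbon C8. C2 bears one hydrogen and a double bond to O9. C8 bears the amino nitrogen N6. The drawing has no ring and no formal charge.

Our convention, and no finding, settles which of several like atoms carries a label into the next step; apart from that an atom keeps its label through the whole chain. From the first structure to the last, by the labels: N6-C2, C8-C2 and C5-O9 are there at the end and were not at the start; C5-C2 and C8-N6 were there at the start and are not at the end.

A sceptic has questions about such a list. Which of these changes belongs to which step? What molecules stand between the two ends? How high does each saddle point stand, and by whose calculation? The steps are told one by one, each whole.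

What changes in the first step? In step 1 N6-C2 forms and C5-C2 and C8-N6 break. What does that give? Two molecules, `C=C(C)C` and `NC=O`, with labels `C[C:5](C)=[CH2:8]` and `[O:9]=[CH:2][NH2:6]`. In the reactant, C2 hangs on C5 and N6 hangs on C8. In the products, N6 is bonded to C2, which holds its hydrogen and its double bond to O9. What remains of the carbon frame is the alkene. There C5 holds its two methyl groups, and C5-C8 rises to a double bond.

Between these two pictures stands one more, the saddle point. There the reacting atoms C2, C5, C8 and N6 form a ring of four atoms. How long are the three bonds that form or break? The optimised saddle point has 1.55 Å for N6-C2 and 1.87 Å for C5-C2 and 1.99 Å for C8-N6 at the saddle point of step 1. A length is one measure; a bond order is another, and its meaning has to be fixed. In this text bond orders are Wiberg bond orders in the IAO basis and charges are IAO charges, at B3LYP-D3(BJ)/def2-SVP on the data set's geometries. On that scale the calculation finds an N6-C2 bond order of 0.83 at the saddle point of step 1, a C5-C2 bond order of 0.51 and a C8-N6 bond order of 0.45. And the bond drawn single on one side and double on the other? It shows a C5-C8 bond order of 1.26.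

How high does this saddle point stand? Two statements have to come before any energy.

The energies are electronic energies, without zero-point or thermal corrections; the level is B3LYP-D3/TZVP, the medium the gas phase; a barrier counts from the side before its step, each molecule optimised on its own. Energies: the RGD1 data set's own, at B3LYP-D3/TZVP; bond orders and charges: ours, at B3LYP-D3(BJ)/def2-SVP on its geometries; the set tied each saddle point to its reaction by a trained classifier and reports no path followed from any of them at a DFT level.

The computed answer is a barrier of 57.4 kcal/mol for step 1. What do the two sides of the step come to against each other? The calculation returns a reaction energy of -0.4 kcal/mol for step 1. For the way back there is a reverse barrier of 57.8 kcal/mol for step 1.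

The second step has the two molecules `[CH2:8]=[C:5](C)C` and `[NH2:6][CH:2]=[O:9]` as its reactant side. What changes now? In step 2 C8-C2 and C5-O9 form. The product is one molecule, `CC1(C)CC(N)O1`, with labels `C[C:5]1(C)[O:9][CH:2]([NH2:6])[CH2:8]1`. What can be read off this drawing? A ring of four atoms has closed, made of C5, O9, C2 and C8. C5 holds its two methyl groups and is bonded to O9 and to C8. C2 holds its hydrogen and the amino nitrogen N6, and is bonded to O9 and to C8 as well. C5-C8 drops to a single bond, and C2-O9 drops to a single bond.

At the saddle point of this step the reacting atoms form a ring of four atoms. How far apart are the atoms of the two new bonds in that picture? The optimised structure has 1.96 Å for C8-C2 and 2.01 Å for C5-O9 at the saddle point of step 2. How much bond is there? The bond orders come out as a C8-C2 bond order of 0.48 and a C5-O9 bond order of 0.33. The other two bonds of the ring show a C5-C8 bond order of 1.22 and a C2-O9 bond order of 1.20.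

What does this ring closure cost? The calculated figure is a barrier of 53.9 kcal/mol for step 2. Between the two sides stands a reaction energy of 8.9 kcal/mol for step 2. The way back has a reverse barrier of 45.1 kcal/mol for step 2.

The last side is reached. What may be said of the two steps laid end to end?

The numbers do not say that a molecule would take this road: the data set holds each step as an entry of its own, and the joining is ours: one entry's product side is the next entry's reactant side, and its energies in the two entries agree within 0.05 kcal/mol.

On the last side: this chain ends 8.5 kcal/mol above the starting molecule. On the two barriers: the largest barrier, 57.4 kcal/mol, is step 1's, and no rise to a later saddle point is larger: judged by electronic energy, step 1 is the slowest step of this chain. On the top of the profile: the saddle point of step 1, 57.4 kcal/mol above the starting molecule, is the highest point of this chain. On the second saddle point: the saddle point of step 2 lies 53.5 kcal/mol above the starting molecule: the products of step 1 lie 0.4 kcal/mol below the starting molecule, and step 2's barrier of 53.9 kcal/mol comes on top of that.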